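Which bonds change in the step `CC(=O)[N-:6][N+:3](C)=[CH2:4].C/[CH:1]=[CH:5]/C#N>>CC(=O)[N:6]1[N:3](C)[CH2:4][C@H:1](C)[C@H:5]1C#N`, what stands at the reacting atoms, and how high is its barrier?

As drawn, from left to right, this step is a 1,3-dipolar cycloaddition of an azomethine imine to an alkene.

Two bonds have to be made, C4-C1 and N6-C5, and none has to be broken; C4-N3 drops to a single bond, and C1-C5 drops to a single bond. The azomethine imine is an open chain of three reacting atoms. C4 is its methylene end, doubly bonded to N3. N3 carries a methyl group and the positive formal charge, and it is singly bonded to N6. N6 carries the negative formal charge and an acetyl group. In the alkene, C1 bears a methyl group and a hydrogen, while C5 bears a cyano group and a hydrogen, and the methyl and cyano groups stand trans across the double bond. The product is an uncharged five-membered ring of N6, N3, C4, C1 and C5, with its two nitrogens adjacent, C4 as a ring methylene, and C1 and C5 as neighbouring stereocentres.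

As its zero a barrier has the separated molecules; the geometries are those optimised in the gas phase, and a solvent model enters by single-point energies on them; one level serves throughout, B3LYP-D3(BJ)/def2-SVP, and the energies are electronic.

This step has a barrier of 4.5 kcal/mol in the gas phase and one of 6.1 kcal/mol in a conductor-like polarizable continuum model of toluene: the change of medium shifts the barrier by +1.6 kcal/mol.

Taking the 222 counted steps of the class together, the same change of medium shifts the barrier by +1.6 kcal/mol in the median, and by +0.8 kcal/mol to +2.6 kcal/mol in eight of ten; this step, itself counted, lies within that span.

For a further step that belongs to this class, its barrier in the gas phase plus 1.6 kcal/mol stands for the one in the conductor-like model of toluene; the margin on that is 1.0 kcal/mol, the span's greatest distance from the median; the margin takes up the spread of the shift: how near a continuum model comes to a real solvent is another matter; with 1.0 kcal/mol of margin on 1.6 kcal/mol, eight cases of ten share the sign of the shift, while its size runs from +0.8 kcal/mol to +2.6 kcal/mol.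

Put to this step, the rule gives 4.5 kcal/mol plus 1.6 kcal/mol, or 6.1 kcal/mol: to the tenth the barrier computed in the conductor-like model of toluene; had nothing been added, 1.6 kcal/mol would lie between the two.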